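In `C[CH:4]1[CH2:8][CH:9]1[NH2:7]` a three-membered ring is built from C4, C8 and C9. C4 carries a methyl group and the hydrogen H4, C8 is a methylene carbon, and C9 carries the amino group, whose nitrogen N7 bears H7 and one further hydrogen. The other molecule, `O=[C:5]=[NH:3]`, has its carbon C5 between a doubly bonded oxygen and a doubly bonded nitrogen N3, and N3 bears one hydrogen. H4 therefore sits directly on a ring carbon, and H7 sits one atom away from the ring, on the nitrogen attached to C9.

The step as drawn is `C[CH:4]1[CH2:8][CH:9]1[NH2:7].O=[C:5]=[NH:3]>>[H]/[N:7]=[CH:9]/[C:4](C)=[CH2:8].O=[CH:5][NH2:3]`. Read from left to right, H4 passes from C4 to C5 and H7 passes from N7 to N3. C5-H4 forms, and N3-H7 forms. C4-H4 breaks, N7-H7 breaks, and the ring bond C9-C8 breaks. The three-membered ring is lost. C4-C8 rises to a double bond, C9-N7 rises to a double bond, and N3-C5 drops to a single bond. One molecule leaves as `[H]/[N:7]=[CH:9]/[C:4](=[CH2:8])C`, in which C4 keeps its methyl group and N7 keeps one hydrogen. The other leaves as `NC=O`. At the transition state the reacting atoms form a ring of eight atoms.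

From the structures alone, one line of thought runs as follows. The forecaster reasoned that H7 would move as a proton toward the nitrogen end of the second molecule and that this shift would be cheap. It reasoned that this motion would advance first and would push the ring bond C9-C8 to lengthen. The forecaster argued that H4 would have to move with hydride character onto C5. The forecaster thought that this transfer would need a largely broken ring bond, so C4-H4 should lag behind N7-H7. The forecaster expected a path in two stages through one saddle point. The forecaster argued that breaking C4-H4 and C9-C8 together would cost a lot, and it reasoned that the barrier should carry that cost. The forecaster concluded that the transition state would be central.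

The calculation can now be followed along the path, starting from the reactant end. For the energies, unless something else is named, an energy here is an electronic energy at B3LYP-D3(BJ)/def2-SVP in the gas phase, and a barrier is counted from the complex of the two partners. By bond order is meant the Wiberg bond order in the IAO basis, by charge the IAO charge.

How do the atoms of the changing bonds stand near the start of the stretch? At 1% of the stretch of the path in which the bonds change the electronic energy at B3LYP-D3(BJ)/def2-SVP in the gas phase is 19.3 kcal/mol above the complex of the two partners, with C5-H4 at 1.87 Å (bond order 0.03), N3-H7 at 1.92 Å (0.05), C4-H4 at 1.08 Å (0.91), C9-C8 at 1.73 Å (0.86), N7-H7 at 1.01 Å (0.87).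

The next thing to look at is the top of the climb. Where along the stretch does the saddle point stand? The transition state lies at 59% of the stretch of the path in which the bonds change. The saddle point carries a barrier of 54.7 kcal/mol in electronic energy above the complex of the two partners at B3LYP-D3(BJ)/def2-SVP in the gas phase. Beside it stands a barrier of 68.3 kcal/mol in electronic energy above the complex of the two partners at ωB97M-V/def2-TZVP//B3LYP-D3(BJ)/def2-SVP in the gas phase. The blind forecast of 38.0 kcal/mol for the barrier in electronic energy above the complex of the two partners at B3LYP-D3(BJ)/def2-SVP in the gas phase lies 16.7 kcal/mol under the calculated value. The blind forecast that the transition state would be central holds: judged by how far the bond changes have come, the transition state is central.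

Which bonds have come furthest at the saddle point itself? C4-H4 and C5-H4 are about equally far along at the transition state, and at the transition state, C5-H4 is further along than N3-H7.

Do the bonds change together or one after the other? The answer can be read bond by bond across the stretch. For the ring bond, C9-C8 is half changed at 48% of the stretch of the path in which the bonds change. For the two carbon-hydrogen bonds, C4-H4 is half changed at 59% of that stretch, and C5-H4 is half changed at 60% of that stretch. For the two nitrogen-hydrogen bonds, N7-H7 is half changed at 77% of that stretch, and N3-H7 is half changed at 78% of that stretch. Along the path N7-H7 lags behind C9-C8. The forecast that the shift of H7 would advance first, ahead of the ring bond, does not hold. Along the path C5-H4 changes before N3-H7, and along the path N7-H7 and N3-H7 change together. For the relative timing of the two departing hydrogens, the blind forecast that N7-H7 would change before C4-H4 along the path has the numbers leaning against it: they put C4-H4 ahead, though not by enough on every measure for a firm call. As to the form of the whole path, the forecast that the path would run in two stages does not hold: the path runs in one stage.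

And the same bonds toward the close of the stretch? At 99% of the stretch of the path in which the bonds change the electronic energy at B3LYP-D3(BJ)/def2-SVP in the gas phase is 14.8 kcal/mol above the complex of the two partners, with C5-H4 at 1.11 Å (bond order 0.83), N3-H7 at 1.04 Å (0.78), C4-H4 at 1.73 Å (0.07), C9-C8 at 2.30 Å (0.04), N7-H7 at 1.73 Å (0.13). The point at 99% of that stretch is not the path's end: its energy stands 24.8 kcal/mol above the minimum at the product end of the path. The path closes with a reaction energy of -10.0 kcal/mol in electronic energy between the minima at the two ends of the path at B3LYP-D3(BJ)/def2-SVP in the gas phase.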